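Can you walk me through this step, bond by bond: `C[C:8]1(C)[C:3](F)=[CH:9][CH2:2][S:1]1(=O)=O>>C[C:8](C)=[C:3](F)[CH:9]=[CH2:2].O=[S:1]=O`?

Begin with the bonds. C8-S1 breaks and C2-S1 breaks, which frees S1 with its two oxygens. C8-C3 rises to a double bond, C9-C2 rises to a double bond, and C3-C9 drops to a single bond. As drawn, from left to right, this step is a cheletropic loss of sulfur dioxide from a 3-sulfolene to a diene.

Now look at what sits around those atoms. The reactant is a five-membered ring. S1 is bonded to C8, which carries two methyl groups, and to C2, a methylene end. C3 carries the fluorine and C9 carries one hydrogen. Two questions open up from this drawing. Do the two carbon-sulfur bonds break in a single stage, or does an intermediate lie between the two sides? And how long are they at the saddle point?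

The path has a single stage. The optimised reactant has C8-S1 at 1.89 Å at the reactant end of the path and C2-S1 at 1.84 Å. Next comes 2.24 Å for C8-S1 and 2.42 Å for C2-S1 at the transition state.

By bond order is meant the Wiberg bond order in the IAO basis, by charge the IAO charge, at B3LYP-D3(BJ)/def2-SVP. How far has each bond come? C8-S1 stands at 49% of its change in bond order at the transition state, and C2-S1 stands at 61% of its change in bond order. The pair shows a synchronicity of 0.89 at the transition state. And the three carbon-carbon bonds of the chain? The calculation has a bond order of 1.24 for C8-C3 at the transition state, a bond order of 1.41 for C9-C2 and a bond order of 1.46 for C3-C9. Where between reactant and product does this point lie? This is a central transition state.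

What happens to the charge on sulfur and on its two carbons? S1 has 1.88 e on S1 at the reactant end of the path, set beside 1.49 e on S1 at the transition state. C2 has -0.43 e on C2 at the reactant end of the path, set beside -0.30 e on C2 at the transition state. C8 has -0.14 e on C8 at the reactant end of the path, set beside -0.06 e on C8 at the transition state.

That leaves the energy: how high is the climb, and where does the step end? The setting, unless another is named: electronic energy, ωB97M-V/def2-TZVP//B3LYP-D3(BJ)/def2-SVP, the gas phase, with a barrier measured from the reactant at its lowest located minimum. The climb comes out as a 35.2 kcal/mol barrier at ωB97M-V/def2-TZVP//B3LYP-D3(BJ)/def2-SVP in the gas phase, in electronic energy, above the reactant at its lowest located minimum. The step ends with a reaction energy of 15.4 kcal/mol at ωB97M-V/def2-TZVP//B3LYP-D3(BJ)/def2-SVP in the gas phase, in electronic energy, between the separate, relaxed molecules of the two sides.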